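Let us put the two rings on the board and read them as drawn. The amino member is `N[c:7]1[cH:9][n:5][o:3][cH:4]1` and the methyl member is `C[c:7]1[cH:9][n:5][o:3][cH:4]1`. Each is a ring of five atoms, and the varied group sits on C7. C7 is an atom that gives up a bond: C7-C9 breaks, and across the ring C4-O3 breaks as well. What leaves is an alkyne that carries the group on C7, `[CH:4]#[C:7]N` or `[CH:4]#[C:7]C`, and the same three-atom fragment `C#[N+][O-]` in both cases. C4 is the ring neighbour of C7 and becomes the other end of the alkyne.

What would one expect from the drawings alone? The forecaster reasoned that the methyl group would be close to a spectator. It thought that the lone pair of the amino group would steady the intact ring, which alone should make the climb harder. The forecaster argued that charge separation should develop as the ring opens, and that the amino group could push electron density toward the departing fragment. It also expected the amino group to begin conjugating with the nascent triple bond. The forecaster judged that this help at the transition state should outweigh the help in the reactant.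

Now we need energies, and here the level is ωB97M-V/def2-TZVP//B3LYP-D3(BJ)/def2-SVP in the gas phase and the energies are given in electronic energy, unless something else is named; a barrier is counted from the minimum at the reactant end of the path. On the two barriers: the forecast that the amino member would have the lower barrier does not hold: the barrier for the methyl member, 99.9 kcal/mol, and that for the amino member, 100.6 kcal/mol, are about the same. At this level the barrier of the amino member and that of the methyl member lie 0.7 kcal/mol apart, which counts as about the same. On the size of the gap: the forecast of 3.0 kcal/mol for the gap by which the amino member would lie below the other came out 3.7 kcal/mol too large.

Next we look at the two transition states, and for that by bond order is meant the Wiberg bond order in the IAO basis, by charge the IAO charge, at B3LYP-D3(BJ)/def2-SVP. The group stands on C7. We ask about C7-C9 and then C4-O3: the calculation gives 2.21 Å for C7-C9 and 2.38 Å for C4-O3 at the transition state of the amino member, and 2.20 Å for C7-C9 and 2.37 Å for C4-O3 at the transition state of the methyl member. At this level at the transition state of the amino member, C4-O3 and C7-C9 are about equally far along. As for the place on the path, the transition state is late in both members. Set side by side, the two members are about the same in the C7-C9 distance, the C4-O3 distance, the charge on O3 and the charge on C9, all at the transition state.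

What differs sits on the two alkyne carbons. On the atom that bears the group, the calculation finds that the charge on C7 at the transition state of the amino member, 0.04 e, is more positive than that at the transition state of the methyl member, -0.04 e. On its neighbour, the charge on C4 at the transition state of the methyl member, -0.19 e, is more positive than that at the transition state of the amino member, -0.27 e.

Where does the step end? At this level the reaction energy in electronic energy between the minima at the two ends of the path at ωB97M-V/def2-TZVP//B3LYP-D3(BJ)/def2-SVP in the gas phase for the methyl member, 79.5 kcal/mol, is higher than that for the amino member, 77.8 kcal/mol. Finally, the geometry's own level gives a barrier of 94.0 kcal/mol in electronic energy above the minimum at the reactant end of the path at B3LYP-D3(BJ)/def2-SVP in the gas phase for the amino member and a barrier of 93.4 kcal/mol in electronic energy above the minimum at the reactant end of the path at B3LYP-D3(BJ)/def2-SVP in the gas phase for the methyl member.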